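`CCOC(=O)/[CH:3]=[CH:8]/[O:7][CH2:6][C:9]#[CH:1]>>CCOC(=O)[C@H:3]([CH:1]=[C:9]=[CH2:6])[CH:8]=[O:7]`

`c1ccc(/[CH:3]=[CH:8]/[O:7][CH2:6][C:9]#[CH:1])cc1>>c1ccc([C@H:3]([CH:1]=[C:9]=[CH2:6])[CH:8]=[O:7])cc1`

The pair shown is made of two reactions of a single class: from left to right as drawn, a propargyl Claisen-type [3,3]-sigmatropic rearrangement to an allene each time.

The same chain of six atoms, C3, C8, O7, C6, C9 and C1, runs through the left-hand side of both the ethoxycarbonyl member and the phenyl member. On that side each member is one molecule: C3 is doubly bonded to C8, C8 is joined to O7, O7 to the methylene carbon C6, and C6 to C9, which carries a triple bond to the terminal carbon C1. On the right-hand side each member is again one molecule, an aldehyde that is also an allene. The new bond is C3-C1, and O7-C6 is lost. C8-O7 rises to a double bond, C6-C9 rises to a double bond, C3-C8 drops to a single bond, and C9-C1 is a double bond where the left-hand side has a triple bond. On the right-hand side C3 carries one hydrogen and is bonded to the aldehyde carbon C8 and to the allene end C1. The one group changed stands on C3: an ethoxycarbonyl group in the ethoxycarbonyl member, a phenyl group in the phenyl member. On both sides it sits directly on C3, an atom whose bonds change.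

The reaction energies compared come from the single level B3LYP-D3(BJ)/def2-SVP, for the gas phase; either member's reaction energy is a difference between the reactant and the product, each at its lowest located minimum: right-hand side less left-hand side; the structures of reactants and products were optimised once, at B3LYP-D3(BJ)/def2-SVP, and their harmonic frequencies come from that level too; which member has the lower, that is the more negative, reaction energy is said only for differences above 1.0 kcal/mol; each free energy is that of ideal gases at 1 atm and 298.15 K.

The reaction energies in electronic energy are -15.9 kcal/mol (the ethoxycarbonyl member) and -20.4 kcal/mol (the phenyl member); the two differ by 4.5 kcal/mol, with the phenyl member the lower.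

Taken in free energy, the reaction energy is -18.2 kcal/mol in the ethoxycarbonyl member's case and -21.5 kcal/mol in the phenyl member's, so that the phenyl member lies 3.3 kcal/mol lower.

The difference, the phenyl member's reaction energy less the ethoxycarbonyl member's, is what a formal exchange would cost or give: the phenyl member's reaction forwards together with the ethoxycarbonyl member's backwards.

As the kind of energy changes, the ethoxycarbonyl member's reaction energy shifts by -2.3 kcal/mol, the phenyl member's by -1.1 kcal/mol; that takes the difference from -4.5 kcal/mol to -3.3 kcal/mol: a change of 1.2 kcal/mol.

Within the class (79 counted pairs from 54 reactions), signs aside, the median is 1.2 kcal/mol for a reaction energy's shift and 0.9 kcal/mol for a difference's change, and 1.5 kcal/mol bounds the change in eight pairs out of ten; 69 pairs can be ranked in electronic energy, and in free energy the ranking is unchanged in 67, reversed in none and lost, as too close, in 2; this pair is part of that count.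

Looking ahead to the next pair of this class, take the difference in free energy to be its value in electronic energy: within 1.5 kcal/mol of that value eight times out of ten; of the 69 ranked pairs the ranking survives in 67; one reaction energy alone shifts by 1.2 kcal/mol in the median, more than the 0.9 kcal/mol of a difference but short of double; what is measured is the change of the kind of energy, not the error of the harmonic treatment.

The rule, applied to this pair, misses by 1.2 kcal/mol, within the 1.5 kcal/mol allowed; the phenyl member stays the lower member, in electronic energy and in free energy.

How often such an estimate holds was counted on some computed cases of the class; for further cases it may hold less often.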